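`CCOC(=O)[C:7]1=[C:10](c2ccccc2)[O:5][C:8](=[O:4])[C:9]1=[O:1]>>CCOC(=O)[C:7]([C:10](c1ccccc1)=[O:5])=[C:9]=[O:1].[C-:8]#[O+:4]`

`Cl[C:7]1=[C:10](c2ccccc2)[O:5][C:8](=[O:4])[C:9]1=[O:1]>>[O+:4]#[C-:8].Cl[C:7]([C:10](c1ccccc1)=[O:5])=[C:9]=[O:1]`

Read from left to right, both reactions drawn here are of one class: each is a loss of carbon monoxide from a furan-2,3-dione to an alpha-oxoketene.

The ring and its reacting atoms are the same in the ethoxycarbonyl member and the chloro member. Each reactant is a five-membered ring of four carbons and one oxygen, read round as C7, C10, O5, C8, C9. A double bond joins C7 and C10, and C10 carries a phenyl group beside the ring oxygen O5. C8 is a carbonyl carbon bearing O4 and is bonded to O5 and C9. C9, a second carbonyl carbon, bears O1 and is bonded to C7. Two bonds break, O5-C8 and C8-C9, and no bond forms, so the ring opens and C8 departs with O4. C8-O4 rises to a triple bond. O5-C10 rises to a double bond, and C10 is then a ketone carbon bearing the phenyl group. C7-C10 drops to a single bond. C9-C7 rises to a double bond. The products of each member are carbon monoxide and an open-chain ketene. The one group changed stands on C7: an ethoxycarbonyl group, attached through its carbonyl carbon, in the ethoxycarbonyl member, and a chlorine atom in the chloro member. C7 lies outside both breaking bonds and is directly attached to C9, an end of C8-C9.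

At 1.0 kcal/mol or less a gap counts as too close to call; all barriers here are electronic energies from one level, B3LYP-D3(BJ)/def2-SVP; either member's barrier starts from the reactant at its lowest located minimum; the energies in both media rest on the geometries optimised in the gas phase. In the gas phase one finds a barrier of 31.2 kcal/mol for the ethoxycarbonyl member and of 35.5 kcal/mol for the chloro member: the two lie 4.3 kcal/mol apart, and the ethoxycarbonyl member has the lower barrier. The ethoxycarbonyl member's barrier stands at 32.8 kcal/mol and the chloro member's at 38.3 kcal/mol in a conductor-like polarizable continuum model of acetonitrile; the ethoxycarbonyl member's is the lower by 5.5 kcal/mol. Set against the gas phase, the conductor-like model of acetonitrile moves the ethoxycarbonyl member's barrier by +1.6 kcal/mol and the chloro member's by +2.8 kcal/mol; taken as the chloro member's barrier less the ethoxycarbonyl member's, the gap is +4.3 kcal/mol in the gas phase and +5.5 kcal/mol in the conductor-like model of acetonitrile, a move of 1.2 kcal/mol. With 345 pairs of 238 reactions of this class counted, 3.0 kcal/mol is the median size of a barrier's move and 0.4 kcal/mol that of a gap's; eight of ten gaps move by 0.9 kcal/mol or less; counted over the 196 pairs whose gap is called in the gas phase: the same order in the conductor-like model of acetonitrile in 183, the other order in none, too close to call in 13; this pair is one of those counted. Where a further pair of the class comes in, carry the gap over from the gas phase to the conductor-like model of acetonitrile unchanged and allow 0.9 kcal/mol, which covers eight cases of ten; a single barrier is another matter: its median move, 3.0 kcal/mol, is at least twice the gap's, 0.4 kcal/mol; what is counted is how the change of medium carries through a pair, not the error of the continuum model. Worked on this pair: a move of 1.2 kcal/mol, beyond the 0.9 kcal/mol that eight of ten keep; and the order stands: the lower barrier is the ethoxycarbonyl member's in the gas phase and in the conductor-like model of acetonitrile.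

How often such an estimate holds was counted on some computed cases of the class; for further cases it may hold less often.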